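Student: What happens when this small oxygen ring opens, and how high is the barrier?

Tutor: Start with the groups in `C[C:8]1=[CH:3][C@H:6](c2ccc(C(F)(F)F)cc2)[O:9]1`. C8 bears a methyl group and is doubly bonded to C3. C3 bears one hydrogen. C6 bears one hydrogen and a benzene ring, and that benzene ring carries a trifluoromethyl group at the position opposite C6. O9 bears no group at all: it links C6 to C8. The molecule is a four-membered ring of three carbons and one oxygen. Going round the ring from the methyl-bearing carbon, the atoms run C8, C3, C6, O9 and back to C8. C6 is the saturated ring carbon and a stereocentre as drawn.

Now set the other end beside it: `C[C:8](/[CH:3]=[CH:6]/c1ccc(C(F)(F)F)cc1)=[O:9]`. This is an open chain. The methyl group stands on C8, and C8 carries O9 as a carbonyl oxygen. C3 and C6 are joined by a double bond drawn trans, with C8 at one end and the benzene ring at the other. C6 is no stereocentre here.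

Reading the two drawings against each other gives the step. No atom comes in from outside and none leaves, so this is an isomerisation of one molecule. O9-C6 breaks, and that is the bond that opens the ring. O9-C8 rises to a double bond, and C8 becomes a ketone carbon. C3-C6 rises to a double bond. C8-C3 drops to a single bond. No hydrogen changes its place: C3 and C6 each keep the one they have. The methyl group stays on C8 and the benzene ring stays on C6. All four changes belong to the same step, with one saddle point between the two minima.

No structure was relaxed in a solvent: each number there rests on single points at the gas-phase geometries and is set against the gas phase; energies are electronic, at B3LYP-D3(BJ)/def2-SVP, the barrier counted from the minimum at the reactant end of the path; 0.5 kcal/mol or less counts as about the same. For this ring opening the calculation gives a barrier of 18.7 kcal/mol in the gas phase. Acetonitrile lowers the barrier by 1.4 kcal/mol in the conductor-like model and lowers it by 1.0 kcal/mol in SMD. Toluene lowers the barrier by 0.7 kcal/mol in the conductor-like model and lowers it by 0.6 kcal/mol in SMD. In the conductor-like model the barrier comes out 0.7 kcal/mol lower in acetonitrile than in toluene. The charges are IAO charges. The labelled atoms are the four ring atoms as drawn, C8, C3, C6 and O9: O9-C6 breaks, O9-C8 and C3-C6 each rise to a double bond, and C8-C3 drops to a single bond. At the transition state the labelled atoms bear 0.14 e more charge, signs aside, than at the reactant end of the path. Of every 100 steps computed alike whose labelled atoms bear over 0.10 e more charge, signs aside, at the transition state, acetonitrile in the conductor-like model lowers the barrier in 64, leaves it about the same in 21 and raises it in 15: this step is one of the 64 with the lower barrier; in SMD acetonitrile lowers this step's barrier.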